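Here is the drawing: `CCC[C:8]#[N+:9][S-:6].C[C:1](C)=[N:5]CC#N>>CCC[C:8]1=[N:9][S:6][C:1](C)(C)[N:5]1CC#N`. C8 carries a propyl chain and is triple-bonded to N9, which has the formal plus charge; S6 hangs on N9 and has the formal minus charge. On the other molecule, C1 carries two methyl groups and is double-bonded to N5, and N5 carries a methylene with a cyano group on it. Neither reacting carbon has a hydrogen on it. Both ends of the three-atom unit have a partner to meet: C8-N5 forms and S6-C1 forms, C8-N9 drops to a double bond, and N5-C1 drops to a single bond. The product, `CCCC1=NSC(C)(C)N1CC#N`, carries a five-membered ring. The cyano group and the propyl chain come through as drawn.

As drawn, from left to right, this step is a 1,3-dipolar cycloaddition of a nitrile sulfide to an imine.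

As a chemist planning a reaction, I want one number for this step. How high is the barrier, and which figure do I quote? Does the answer move with the kind of energy? Does it move with the place where the count starts?

For what comes now, unless the sentence names something else, read every energy as electronic energy at ωB97M-V/def2-TZVP on geometries from B3LYP-D3(BJ)/def2-SVP in the gas phase and every barrier as measured from the separated molecules. On that footing the calculation gives a 4.0 kcal/mol barrier at ωB97M-V/def2-TZVP//B3LYP-D3(BJ)/def2-SVP in the gas phase, in electronic energy, above the separated molecules. Vibrations are the next thing to bring in. With them the step stands at a 5.4 kcal/mol barrier at ωB97M-V/def2-TZVP//B3LYP-D3(BJ)/def2-SVP in the gas phase, in electronic energy with zero-point energy, above the separated molecules. The thermal terms come next, and they give a 4.8 kcal/mol barrier at ωB97M-V/def2-TZVP//B3LYP-D3(BJ)/def2-SVP in the gas phase, in enthalpy, above the separated molecules.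

The activation quantity that governs the rate of a step is the gap between the saddle point and the starting molecules with heat and disorder both counted in. Here the calculation puts it at a 19.5 kcal/mol barrier at ωB97M-V/def2-TZVP//B3LYP-D3(BJ)/def2-SVP in the gas phase, in free energy (harmonic, 1 atm), above the separated molecules. The treatment of the low modes brings a second value, a 19.7 kcal/mol barrier at ωB97M-V/def2-TZVP//B3LYP-D3(BJ)/def2-SVP in the gas phase, in free energy (low modes after Grimme, 1 atm), above the separated molecules. The standard state is the remaining choice, and it brings a 17.6 kcal/mol barrier at ωB97M-V/def2-TZVP//B3LYP-D3(BJ)/def2-SVP in the gas phase, in free energy (harmonic, 1 M), above the separated molecules. With both choices made, the value is a 17.8 kcal/mol barrier at ωB97M-V/def2-TZVP//B3LYP-D3(BJ)/def2-SVP in the gas phase, in free energy (low modes after Grimme, 1 M), above the separated molecules.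

Up to here every count has started from the two molecules apart. What happens when the count starts from the pair at the reactant end of the path? The calculation places the saddle point at a 16.3 kcal/mol barrier at ωB97M-V/def2-TZVP//B3LYP-D3(BJ)/def2-SVP in the gas phase, in electronic energy, above the complex of the two partners. The free-energy version is an 18.7 kcal/mol barrier at ωB97M-V/def2-TZVP//B3LYP-D3(BJ)/def2-SVP in the gas phase, in free energy (harmonic, 1 M), above the complex of the two partners. The gap between the two zeros has a figure of its own: counted from the complex of the two partners the barrier in electronic energy at B3LYP-D3(BJ)/def2-SVP in the gas phase is 15.3 kcal/mol higher than counted from the separated molecules. Keep basis-set superposition in mind: with a double-zeta basis, partners that sit close use each other's basis functions, so the complex and the saddle point both come out a few kcal/mol too low relative to the separated molecules.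

Where does the step lead, past the saddle point? The calculation finds a -25.7 kcal/mol reaction energy at B3LYP-D3(BJ)/def2-SVP in the gas phase, in electronic energy, between the minima at the two ends of the path. The step shows a -32.2 kcal/mol reaction energy at ωB97M-V/def2-TZVP//B3LYP-D3(BJ)/def2-SVP in the gas phase, in electronic energy, between the minima at the two ends of the path.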